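`C[CH2:3][C@@H:7](C)[C@H:2](N)[CH:5]=O`

An amino group sits on C2, the aldehyde carbon C5 is bonded to C2, and on the other side of C2 stands C7 with a methyl group and an ethyl group, whose methylene carbon is C3: `C[CH2:3][C@@H:7](C)[C@H:2](N)[CH:5]=O>>C/[CH:7]=[CH:2]/N.C[CH2:3][CH:5]=O`. The steps of one class all share one pattern of changing bonds between the same elements; in this step a carbon-carbon bond forms, two carbon-carbon bonds break and a carbon-carbon single bond becomes a double bond; the members are steps that start from one molecule, taken from two public data sets and computed anew. Of a structure only the changing bonds, and which of them have an atom in common, decide on membership; 10 non-hydrogen atoms is the largest member's size.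

The reactant is an open-chain amino aldehyde, with one hydrogen as the remaining substituent on each of C2 and C7, and both of these carbons are stereocentres as drawn. C5 is the carbonyl carbon and carries one hydrogen; C3 carries two hydrogens and the terminal methyl group. The reacting atoms lie in an unbroken chain, C3, C7, C2, C5, and the step joins the two ends of that chain. C3-C5 forms, while C2-C5 breaks and C7-C3 breaks. At the saddle point C3, C5, C2 and C7 form a ring of four atoms. One molecule gives two. The one holding C5 is propanal, where C5 now bears the ethyl group through C3. The other is an enamine: C2-C7 rises to a double bond, with the amino group on C2 and the methyl group on C7 trans across it.

Measured from the minimum at the reactant end of the path, the two barriers share one level, B3LYP-D3(BJ)/def2-SVP in the gas phase, which also gave geometries and harmonic frequencies; in this class one molecule passes through the saddle point. Vibrations keep half a quantum each even at absolute zero: the zero-point energy; its change on the way to the saddle point goes into the barrier. A correction of -2.8 kcal/mol leads from this step's barrier of 81.6 kcal/mol in electronic energy to 78.8 kcal/mol with zero-point energy. Over 406 counted steps of the class: a median correction of -2.8 kcal/mol, -3.8 kcal/mol to -2.0 kcal/mol for four in five; this step's correction lies inside that range. On a further step of the class take 2.8 kcal/mol off the electronic barrier and keep a margin of 1.0 kcal/mol: that held in at least four of five counted steps. On this step the rule predicts 78.8 kcal/mol, the calculation finds 78.8 kcal/mol, 0.0 kcal/mol away, inside the margin.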